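`C[C:3]1=[C:5](Br)[C@@:11]2(F)[C:10](=O)[O:4][C@@H:9]1[CH:7]=[CH:2]2`

Fluorine on C11, bromine on the neighbouring C5, a methyl group on C3: those are the groups on or next to the reacting atoms in `C[C:3]1=[C:5](Br)[C@@:11]2(F)[C:10](=O)[O:4][C@@H:9]1[CH:7]=[CH:2]2>>O=[C:10]=[O:4].C[c:3]1[cH:9][cH:7][cH:2][c:11](F)[c:5]1Br`. Note to self, the reactant is one molecule: a six-membered carbon ring with two double bonds, spanned by a two-atom ester link. C3 and C5 share one of those double bonds; C2 and C7 share the other. C11 has no hydrogen: its four neighbours are fluorine, C5, C2 and the carbonyl carbon C10. At the far end of the link, the ester oxygen O4 sits on C9, which carries one hydrogen and is joined to C3 and C7. Now the step itself, only one as drawn. C11-C10 breaks and C9-O4 breaks, which cuts the whole link out of the ring. O4-C10 rises to a double bond, and C10 leaves bearing two double-bonded oxygens, as carbon dioxide. What is new in the other product is a benzene ring, in which C11 bears just its fluorine and C9 just its hydrogen.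

For this reaction's class there is a card (a summary in numbers, counted over reactions of one class), made from 47 reactions that we computed ourselves; as drawn, each is a retro-Diels-Alder loss of carbon dioxide from the bicyclic adduct of a 2-pyrone and an alkyne; all of them start from the adduct of 2-pyrone, or a 2-pyrone with one group at position 3, 4, 5 or 6, and a disubstituted alkyne; each holds 11 to 15 non-hydrogen atoms in all. At ωB97M-V/def2-TZVP//B3LYP-D3(BJ)/def2-SVP in the gas phase, all energies are electronic; a barrier counts from the minimum at the reactant end of the path. From 16.9 kcal/mol to 21.3 kcal/mol run the middle eight tenths of the card's barriers; the median of all is 19.2 kcal/mol. As an estimate for a member left out, the median of the others has a mean absolute error of 1.9 kcal/mol; for 68% of the members it lies within two kcal/mol. Made without this reaction, the estimate is 19.2 kcal/mol. This reaction's calculated barrier is 19.5 kcal/mol. Held against the range that eight in ten of the card's barriers fill, this barrier lies inside it. The estimate is 0.3 kcal/mol too low; this miss is smaller than the card's mean error, 1.9 kcal/mol. At the saddle point, for C11-C10 eight of ten of the card's reactions have 1.67 Å to 1.81 Å, the card estimates 1.73 Å, and the calculation gives 1.77 Å; for C9-O4 eight of ten of the card's reactions have 1.88 Å to 1.96 Å, the card estimates 1.93 Å, and the calculation gives 1.91 Å.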